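Question: when the azide `CC(C)(C)[N:7]=[N+:8]=[N-:1]` adds across the ring double bond of `C[C:9]1=[CH:2]C1`, which of the two orientations has which barrier, and in what do their transition states differ?

Start with the groups on the reacting atoms. In the azide, N7 carries the tert-butyl group, N8 is the central nitrogen with the formal positive charge, and N1 is the terminal nitrogen with the formal negative charge. In the three-membered ring, C9 carries a methyl group and C2 carries a hydrogen. The remaining ring member is a methylene group joined to both. Each end of the azide must find one end of the double bond, and there are two ways to do this. On the path with the methyl-bearing carbon at substituted nitrogen, N7-C9 forms and N1-C2 forms, which gives `CC(C)(C)[N:7]1[N:8]=[N:1][C@@H:2]2C[C@@:9]21C`. On the path with the methyl-bearing carbon at terminal nitrogen, N7-C2 forms and N1-C9 forms, which gives `CC(C)(C)N1N=N[C@]2(C)C[C@H]12`. In both cases the reacting atoms form a ring of five atoms at the transition state.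

From the structures alone, the forecaster reasoned that the methyl group is a weak donor and that the electronic match should pair C2 with N1 and C9 with N7. The forecaster judged that this bias would be small with only an alkyl group at work. The forecaster argued that joining N7 to C9 would put the tert-butyl group next to the ring methyl group, with no room to move apart. Joining N7 to C2 was expected to keep the two groups remote, while N1 was thought to tolerate the methyl-bearing carbon. The forecaster expected that the path with the methyl-bearing carbon at terminal nitrogen would have the lower barrier.

For the energies, barriers are counted from the separated molecules; unless something else is named they are given in electronic energy, in the gas phase, at ωB97M-V/def2-TZVP//B3LYP-D3(BJ)/def2-SVP. On the barriers, the blind forecast that the methyl-bearing carbon at terminal nitrogen path would have the lower barrier does not hold: the barrier in electronic energy above the separated molecules at ωB97M-V/def2-TZVP//B3LYP-D3(BJ)/def2-SVP in the gas phase on the methyl-bearing carbon at terminal nitrogen path, 15.3 kcal/mol, and that on the methyl-bearing carbon at substituted nitrogen path, 15.8 kcal/mol, are about the same.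

Now each path in turn, taking the geometry of the saddle point as the starting point. With the methyl-bearing carbon at substituted nitrogen, the optimised structure has 2.29 Å for N7-C9 and 2.16 Å for N1-C2 at the transition state of the methyl-bearing carbon at substituted nitrogen path. Set side by side, N1-C2 at the transition state of the methyl-bearing carbon at substituted nitrogen path, 2.16 Å, is shorter than N7-C9, 2.29 Å. With the methyl-bearing carbon at terminal nitrogen, the saddle point shows 2.24 Å for N7-C2 and 2.24 Å for N1-C9 at the transition state of the methyl-bearing carbon at terminal nitrogen path.

How far have the new bonds come? Here by bond order is meant the Wiberg bond order in the IAO basis, at B3LYP-D3(BJ)/def2-SVP. On that count, N7-C2 and N1-C9 are about equally far along at the transition state of the methyl-bearing carbon at terminal nitrogen path. Across the two paths, the mean share of their change in bond order that the two forming bonds have made at the transition state of the methyl-bearing carbon at terminal nitrogen path, 26%, and that at the transition state of the methyl-bearing carbon at substituted nitrogen path, 27%, are about the same. As to the position of the saddle points along the way, the transition state is early in both paths. For the evenness of the two bond formations, the synchronicity at the transition state of the methyl-bearing carbon at terminal nitrogen path, 1.00, is larger than that at the transition state of the methyl-bearing carbon at substituted nitrogen path, 0.91.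

The products come next. In the calculation, the reaction energy in electronic energy between the separate, relaxed molecules of the two sides at ωB97M-V/def2-TZVP//B3LYP-D3(BJ)/def2-SVP in the gas phase on the methyl-bearing carbon at substituted nitrogen path, -51.4 kcal/mol, is higher than that on the methyl-bearing carbon at terminal nitrogen path, -53.7 kcal/mol.

Back to the barriers from the common zero: the barrier in electronic energy above the separated molecules at ωB97M-V/def2-TZVP//B3LYP-D3(BJ)/def2-SVP in the gas phase of the methyl-bearing carbon at substituted nitrogen path and that of the methyl-bearing carbon at terminal nitrogen path lie 0.5 kcal/mol apart, which counts as about the same. At the level of the geometries themselves, the barrier in electronic energy above the separated molecules at B3LYP-D3(BJ)/def2-SVP in the gas phase on the methyl-bearing carbon at terminal nitrogen path, 10.0 kcal/mol, and that on the methyl-bearing carbon at substituted nitrogen path, 10.3 kcal/mol, are about the same. The answer to the question is then that the methyl-bearing carbon at terminal nitrogen path and the methyl-bearing carbon at substituted nitrogen path lie too close to name a winner.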